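`C[Si](C)(C)[C:4]1=[N:5][C@H:3](C)[CH2:8]1`

A trimethylsilyl group sits on C4 and a methyl group on C3 of the four-membered ring, and C8 is a methylene carbon joining those two ring atoms: `C[Si](C)(C)[C:4]1=[N:5][C@H:3](C)[CH2:8]1>>C[Si](C)(C)[C:4](=[CH2:8])/[N:5]=[CH:3]\C`. The step drawn here, read from left to right, is a four-electron ring opening of a 1-azetine. Reading from left to right, C8-C3 breaks, C8-C4 rises to a double bond, C4-N5 drops to a single bond, and N5-C3 rises to a double bond. The silyl group stays on C4 and the methyl group stays on C3, while the ring is gone and an open chain remains.

Before I plan around a ring like this, I want to know which number I am being handed. How high is the barrier? How many different values can one saddle point carry when somebody says "the barrier"? Where does the count begin? And where does the step end up?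

A convention has to come first: unless something else is named, an energy here is an electronic energy at ωB97M-V/def2-TZVP on geometries from B3LYP-D3(BJ)/def2-SVP in the gas phase, and a barrier is counted from the reactant at its lowest located minimum. On that basis, the ring opening has a 41.0 kcal/mol barrier in electronic energy above the reactant at its lowest located minimum at ωB97M-V/def2-TZVP//B3LYP-D3(BJ)/def2-SVP in the gas phase.

Now for the other kinds of energy, one at a time. With zero-point energy included, the step has a 39.3 kcal/mol barrier in electronic energy with zero-point energy above the reactant at its lowest located minimum at ωB97M-V/def2-TZVP//B3LYP-D3(BJ)/def2-SVP in the gas phase. Going from electronic energy to electronic energy with zero-point energy at B3LYP-D3(BJ)/def2-SVP in the gas phase lowers the barrier, counted from the reactant at its lowest located minimum, by 1.7 kcal/mol. Next in line, enthalpy brings a 39.2 kcal/mol barrier in enthalpy above the reactant at its lowest located minimum at ωB97M-V/def2-TZVP//B3LYP-D3(BJ)/def2-SVP in the gas phase. Going from electronic energy to enthalpy at B3LYP-D3(BJ)/def2-SVP in the gas phase lowers the barrier, counted from the reactant at its lowest located minimum, by 1.8 kcal/mol.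

The quantity that goes into a rate equation is the gap between reactant and saddle point at a fixed temperature and pressure, with the thermal terms included. For this ring, the calculation arrives at a 39.4 kcal/mol barrier in free energy (harmonic, 1 atm) above the reactant at its lowest located minimum at ωB97M-V/def2-TZVP//B3LYP-D3(BJ)/def2-SVP in the gas phase. Going from electronic energy to free energy (harmonic, 1 atm) at B3LYP-D3(BJ)/def2-SVP in the gas phase lowers the barrier, counted from the reactant at its lowest located minimum, by 1.5 kcal/mol. The Grimme treatment of the low modes comes out as a 39.4 kcal/mol barrier in free energy (low modes after Grimme, 1 atm) above the reactant at its lowest located minimum at ωB97M-V/def2-TZVP//B3LYP-D3(BJ)/def2-SVP in the gas phase. Changing the standard state gives a 39.4 kcal/mol barrier in free energy (harmonic, 1 M) above the reactant at its lowest located minimum at ωB97M-V/def2-TZVP//B3LYP-D3(BJ)/def2-SVP in the gas phase. With the Grimme treatment as well, the figure is a 39.4 kcal/mol barrier in free energy (low modes after Grimme, 1 M) above the reactant at its lowest located minimum at ωB97M-V/def2-TZVP//B3LYP-D3(BJ)/def2-SVP in the gas phase.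

That leaves the starting point. One molecule goes in here, and the count can start from that molecule at its lowest located minimum or from the minimum where the path itself begins. Taken from the end of the path, the step has a 41.0 kcal/mol barrier in electronic energy above the minimum at the reactant end of the path at ωB97M-V/def2-TZVP//B3LYP-D3(BJ)/def2-SVP in the gas phase.

Finally, where does the step lead? The opening has a reaction energy in electronic energy between the minima at the two ends of the path at B3LYP-D3(BJ)/def2-SVP in the gas phase that comes to -8.8 kcal/mol. It also has a reaction energy in electronic energy between the minima at the two ends of the path at ωB97M-V/def2-TZVP//B3LYP-D3(BJ)/def2-SVP in the gas phase that comes to -4.2 kcal/mol.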